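A: Start at the reactant end, with every bond still as drawn. The reactant is `N=C1O[CH2:9][CH2:3][O:1]1`, a ring of five atoms: two oxygens, the carbon between them that carries the imine nitrogen, and the two saturated carbons C3 and C9.

B: And where does it end?

A: At `[H]/N=C(\O[CH3:9])[O+:1]=[CH-:3]`. The ring is open. C9 has turned into a methyl group on its oxygen, and C3 is left on O1 with one hydrogen, drawn with a formal negative charge next to a formally positive O1.

B: Then list the bonds for me.

A: There are three as drawn. C3-C9 breaks, which opens the ring. C3-H3 breaks, and C9-H3 forms, so H3 moves from one carbon to its neighbour. The reacting atoms C3, C9 and H3 make a ring of three atoms at the transition state.

B: A hydrogen shift between two carbons that are separating in the same step. My questions, then. Where do the three atoms stand near the start of the stretch in which the bonds change? Where on that stretch does the transition state lie? How high is it? And what is the energy once the methyl group is made?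

A: Two conventions before any value. On the energies, unless something else is named, an energy here is an electronic energy at B3LYP-D3(BJ)/def2-SVP in the gas phase, and a barrier is counted from the minimum at the reactant end of the path. On the bonds, bond orders are Wiberg bond orders in the IAO basis.

B: Fine. Take the triangle near the start: the two distances from H3, and the carbon-carbon distance.

A: The calculation gives this for the opening of the stretch: 6% into the stretch of the path in which the bonds change, the electronic energy at B3LYP-D3(BJ)/def2-SVP in the gas phase stands at 57.0 kcal/mol above the minimum at the reactant end of the path; C9-H3 is 2.08 Å long (bond order 0.01), C3-H3 is 1.09 Å long (0.93), C3-C9 is 2.08 Å long (0.84).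

B: Now the position of the saddle point.

A: According to the calculation, the transition state lies at 43% of the stretch of the path in which the bonds change. As a verdict on that position, judged by how far the bond changes have come, the transition state is central.

B: Does anything interrupt the path, a second episode of bond change?

A: By the calculation, the path has a single stage.

B: I also want to know where each bond passes its midpoint. Begin with the two bonds to H3.

A: The calculation finds that C3-H3 is half changed at 42% of the stretch of the path in which the bonds change, and that C9-H3 is half changed at 43% of that stretch.

B: And the ring bond?

A: There the calculation finds that C3-C9 is half changed at 39% of that stretch.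

B: Then the height.

A: The calculation gives a 93.0 kcal/mol barrier in electronic energy above the minimum at the reactant end of the path at B3LYP-D3(BJ)/def2-SVP in the gas phase. On the same geometries, the second treatment gives a 96.0 kcal/mol barrier in electronic energy above the minimum at the reactant end of the path at ωB97M-V/def2-TZVP//B3LYP-D3(BJ)/def2-SVP in the gas phase.

B: One thing remains. Look at the far end of the stretch: H3 on its new carbon, C3 on its own beside O1, and the energy that goes with that arrangement.

A: At that end the calculation places the atoms as follows: 99% into the stretch of the path in which the bonds change, the electronic energy at B3LYP-D3(BJ)/def2-SVP in the gas phase stands at 85.7 kcal/mol above the minimum at the reactant end of the path; C9-H3 is 1.11 Å long (bond order 0.90), C3-H3 is 2.02 Å long (0.06), C3-C9 is 2.71 Å long (0.04).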